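One carbon-carbon bond has to be made and one has to be broken in `F[C@H:5]([CH:2]=[CH2:6])[C@@H:9](F)[CH:7]=[CH2:3]>>F/[CH:5]=[CH:2]\[CH2:6][CH2:3]/[CH:7]=[CH:9]\F`: C6-C3 forms and C5-C9 breaks. The reactant carries one fluorine on C5 and another on C9, and these two carbons are joined to each other. C5 also bears the alkene of C2 and C6, while C9 bears the alkene of C7 and C3. Along the step, C2-C5 rises to a double bond and C9-C7 rises to a double bond. C6-C2 drops to a single bond and C7-C3 drops to a single bond. In the product, C5 and C9 each still carry their fluorine, and C6 and C3 are methylene carbons joined to each other. The step drawn here, read from left to right, is a Cope rearrangement.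

The saddle point and the minima on both sides were optimised at B3LYP-D3(BJ)/def2-SVP. At the saddle point the reacting atoms form a ring of six atoms, in a boat shape. Every other level in this discussion is a single point on those structures. What is open here is numerical. How far does the barrier at each other level differ from the barrier at the level of the optimisation? How high is each barrier? What is the reaction energy at each level? Energies are given in electronic energy at B3LYP-D3(BJ)/def2-SVP in the gas phase and a barrier is counted from the reactant at its lowest located minimum, unless something else is named.

The shifts come first, one level at a time. For the first of the other levels, in electronic energy in the gas phase, the change from B3LYP-D3(BJ)/def2-SVP to M06-2X/6-31G(d)//B3LYP-D3(BJ)/def2-SVP raises the barrier, counted from the reactant at its lowest located minimum, by 6.8 kcal/mol. For the second, in electronic energy in the gas phase, the change from B3LYP-D3(BJ)/def2-SVP to PBE0-D3(BJ)/def2-TZVP//B3LYP-D3(BJ)/def2-SVP raises the barrier, counted from the reactant at its lowest located minimum, by 2.6 kcal/mol. For the third, in electronic energy in the gas phase, the change from B3LYP-D3(BJ)/def2-SVP to ωB97X-D/def2-SVP//B3LYP-D3(BJ)/def2-SVP raises the barrier, counted from the reactant at its lowest located minimum, by 8.3 kcal/mol.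

The barriers themselves take the same order of levels, with the level of the optimisation at their head. Keeping the structures of the saddle point and of the minima on both sides as B3LYP-D3(BJ)/def2-SVP gave them, the barrier in electronic energy above the reactant at its lowest located minimum in the gas phase is 42.1 kcal/mol at B3LYP-D3(BJ)/def2-SVP, 48.9 kcal/mol at M06-2X/6-31G(d), 44.7 kcal/mol at PBE0-D3(BJ)/def2-TZVP and 50.4 kcal/mol at ωB97X-D/def2-SVP.

Now the energy of the product relative to the reactant, again in that order. For the step from the reactant to the product, the calculation gives a reaction energy that comes to -2.6 kcal/mol between the reactant and the product, each at its lowest located minimum, in electronic energy at B3LYP-D3(BJ)/def2-SVP in the gas phase. The first of the other levels has a reaction energy that comes to -1.5 kcal/mol between the reactant and the product, each at its lowest located minimum, in electronic energy at M06-2X/6-31G(d)//B3LYP-D3(BJ)/def2-SVP in the gas phase. The second has a reaction energy that comes to -3.0 kcal/mol between the reactant and the product, each at its lowest located minimum, in electronic energy at PBE0-D3(BJ)/def2-TZVP//B3LYP-D3(BJ)/def2-SVP in the gas phase. The third has a reaction energy that comes to -3.3 kcal/mol between the reactant and the product, each at its lowest located minimum, in electronic energy at ωB97X-D/def2-SVP//B3LYP-D3(BJ)/def2-SVP in the gas phase.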